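Look at the board with me: `Cc1cccc([C:6]#[N+:9][S-:3])c1.CO[CH:4]=[CH2:1]>>CO[C@@H:4]1[S:3][N:9]=[C:6](c2cccc(C)c2)[CH2:1]1`. The forecaster thought at once of two ends that would attract each other: a dipole with a carbon terminus and a sulfur terminus, and an alkene polarised by its methoxy group.

The step drawn here, read from left to right, is a 1,3-dipolar cycloaddition of a nitrile sulfide to an alkene.

Partner A is `Cc1cccc([C:6]#[N+:9][S-:3])c1`, which bears S3, C6 and N9, and partner B is `[CH2:1]=[CH:4]OC`, which bears C1 and C4. What can you read straight off the drawing? In partner A the aryl ring, with its methyl group at the meta position, is bonded to C6, C6 is triple-bonded to N9, and N9 carries S3. In partner B the methoxy group stands on C4, and C1 is the methylene end. Which bonds must change? C6-C1 forms and S3-C4 forms. C1-C4 drops to a single bond, and C6-N9 goes from triple to double in the drawing. The product holds a five-membered ring with one sulfur and one nitrogen in it.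

Now put yourself in the forecaster's seat, with only those structures in hand. The forecaster reasoned that C6 would be the electrophilic end of the dipole and that S3 would be the soft, nucleophilic end. It reasoned that C1 would carry the nucleophilic charge of the alkene and that C4 would be the electrophilic site. Where should the new bonds stand at the transition state? The forecaster expected the filled orbital on C1 to feed the empty orbital on C6, so that C6-C1 should be well advanced while S3-C4 should still lag. It reasoned that the oxygen on C4 would stabilise a partial positive charge there, and it thought that sulfur would not need to be close yet. The forecaster also judged that the larger radius of sulfur would stretch that distance. And the look of the saddle point? The forecaster reasoned that a strongly exothermic, well-matched addition should have an early transition state with both forming bonds still long. The forecaster inferred a figure for the barrier from that same match.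

Now we open the calculation. As for the energies, unless something else is named, an energy here is an enthalpy at ωB97M-V/def2-TZVP on geometries from B3LYP-D3(BJ)/def2-SVP in the gas phase, and a barrier is counted from the complex of the two partners. What is the whole step worth? It comes with a reaction energy in enthalpy between the minima at the two ends of the path at ωB97M-V/def2-TZVP//B3LYP-D3(BJ)/def2-SVP in the gas phase that comes to -43.4 kcal/mol. How many stages lie along the way? The path has a single stage. And how high is the pass? The calculation gives a barrier in enthalpy above the complex of the two partners at ωB97M-V/def2-TZVP//B3LYP-D3(BJ)/def2-SVP in the gas phase that comes to 14.1 kcal/mol. The blind forecast of 12.0 kcal/mol for the barrier in enthalpy above the complex of the two partners at ωB97M-V/def2-TZVP//B3LYP-D3(BJ)/def2-SVP in the gas phase was 2.1 kcal/mol too low.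

Now stand at the saddle point and look at the two new bonds in turn. For the carbon-carbon contact, the path ends at a C6-C1 distance of 1.52 Å at the product end of the path, and the saddle point has a C6-C1 distance of 2.23 Å at the transition state. The forecast of 2.20 Å for C6-C1 was 0.03 Å too short, which counts as a hit. What about the contact to sulfur? Here the path ends at an S3-C4 distance of 1.88 Å at the product end of the path, and the saddle point has an S3-C4 distance of 3.00 Å at the transition state. The forecast of 2.70 Å for S3-C4 was 0.30 Å too short.

Two terms need fixing before the next question: by bond order is meant the Wiberg bond order in the IAO basis, by charge the IAO charge, at B3LYP-D3(BJ)/def2-SVP. Where does the charge go? Begin with the frontier orbitals. Partner A brings the HOMO of partner A at -5.7 eV at B3LYP-D3(BJ)/def2-SVP and the LUMO of partner A at -1.9 eV at B3LYP-D3(BJ)/def2-SVP. Partner B brings the HOMO of partner B at -6.1 eV at B3LYP-D3(BJ)/def2-SVP and the LUMO of partner B at 0.7 eV at B3LYP-D3(BJ)/def2-SVP. The gap from the HOMO of partner A to the LUMO of partner B at B3LYP-D3(BJ)/def2-SVP, 6.4 eV, is larger than the gap from the HOMO of partner B to the LUMO of partner A at B3LYP-D3(BJ)/def2-SVP, 4.2 eV. Then look at the flow itself: partner A has taken up 0.09 e of charge at the transition state, and partner B has given up 0.09 e of charge at the transition state.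

Finally, how far have the bonds come? Take the two old multiple bonds: the structure shows a bond order of 2.13 for C6-N9 at the transition state and a bond order of 1.59 for C1-C4. On the forming side, C6-C1 has covered 29% of the way to its product bond order, and S3-C4 has covered 18% of the way to its product bond order. On average the two forming bonds stand at 24% of their change in bond order. The blind forecast that the transition state would be early holds: this is an early transition state.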